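`C=C[C:9]#[N+:6][O-:3].CC[C:8](C(=O)OC)=[CH2:7]`

Let us start with the bonds. C9-C7 forms and O3-C8 forms; those are the two new bonds, and no bond of the drawn structures breaks outright. C9-N6 drops to a double bond, and C7-C8 drops to a single bond. The partners are `C=C[C:9]#[N+:6][O-:3]`, which carries a vinyl group on C9 and a formal negative charge on O3, and `CC[C:8](C(=O)OC)=[CH2:7]`, where C8 bears both the ethyl group and the methyl ester while C7 is the methylene end. We join the carbon end of one to the methylene end of the other, and the oxygen to the substituted carbon, and we arrive at `C=C[C:9]1=[N:6][O:3][C@:8](CC)(C(=O)OC)[CH2:7]1`. At the saddle point the reacting atoms C9, N6, O3, C8 and C7 form a ring of five atoms, with the ester carbonyl group s-cis to the reacting C7-C8 double bond.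

The saddle point and the minima on both sides are optimised at B3LYP-D3(BJ)/def2-SVP; each other level is a single point on those structures. What we ask at the board is this: how high is the climb at the geometry's own level, and what do the other levels make of this same saddle point?

We need a convention for the energies: unless something else is named, an energy here is an electronic energy at B3LYP-D3(BJ)/def2-SVP in the gas phase, and a barrier is counted from the separated molecules. With the geometry's own level we get a 4.4 kcal/mol barrier in electronic energy above the separated molecules at B3LYP-D3(BJ)/def2-SVP in the gas phase.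

Now we go through the other names, one after another. For the next level we write down an 11.8 kcal/mol barrier in electronic energy above the separated molecules at B3LYP/def2-SVP//B3LYP-D3(BJ)/def2-SVP in the gas phase. Then comes a 10.5 kcal/mol barrier in electronic energy above the separated molecules at M06-2X/6-311+G(d,p)//B3LYP-D3(BJ)/def2-SVP in the gas phase. The calculation also has a 10.0 kcal/mol barrier in electronic energy above the separated molecules at ωB97X-D/6-311+G(d,p)//B3LYP-D3(BJ)/def2-SVP in the gas phase. On the other basis set we have an 11.4 kcal/mol barrier in electronic energy above the separated molecules at ωB97X-D/def2-TZVP//B3LYP-D3(BJ)/def2-SVP in the gas phase.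

The shifts go on the board in the same order. Set against B3LYP-D3(BJ)/def2-SVP, B3LYP/def2-SVP//B3LYP-D3(BJ)/def2-SVP raises the barrier, counted from the separated molecules, by 7.4 kcal/mol, both in electronic energy in the gas phase. Set against B3LYP-D3(BJ)/def2-SVP, M06-2X/6-311+G(d,p)//B3LYP-D3(BJ)/def2-SVP raises the barrier, counted from the separated molecules, by 6.1 kcal/mol, both in electronic energy in the gas phase. Set against B3LYP-D3(BJ)/def2-SVP, ωB97X-D/6-311+G(d,p)//B3LYP-D3(BJ)/def2-SVP raises the barrier, counted from the separated molecules, by 5.6 kcal/mol, both in electronic energy in the gas phase. Set against B3LYP-D3(BJ)/def2-SVP, ωB97X-D/def2-TZVP//B3LYP-D3(BJ)/def2-SVP raises the barrier, counted from the separated molecules, by 7.1 kcal/mol, both in electronic energy in the gas phase.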